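The two reactions share one ketene, `[O:3]=[C:6]=[CH:1][C:7](=[O:4])c1cc(F)cc(F)c1`, which carries an aryl ketone on C1, with the carbonyl oxygen O4 on C7. Its partner in both members is a terminal alkyne: `[CH:8]#[C:10]C` in the methyl member and `[CH:8]#[C:10]OC` in the methoxy member. The one difference is the group on C10, the substituted alkyne carbon. Two bonds form: O4-C10 at that carbon, and C6-C8 between the central ketene carbon and the hydrogen-bearing alkyne carbon. The ring closes to `Cc1cc(=O)cc(-c2cc(F)cc(F)c2)o1` and `COc1cc(=O)cc(-c2cc(F)cc(F)c2)o1`. The varied group therefore sits directly on an atom that gains a bond.

From these structures the forecaster reasoned that C6 would be strongly electrophilic and that the barrier would depend on how well the alkyne could push electron density toward it. It reasoned that oxygen lone-pair donation in the methoxy member would make C8 strongly nucleophilic and leave C10 ready to accept O4. The methyl group was thought to offer only weak donation. The forecaster expected the methoxy member to have the clearly lower barrier, and it guessed a definite size for the gap.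

The level is ωB97M-V/def2-TZVP//B3LYP-D3(BJ)/def2-SVP in the gas phase and the energies are given in electronic energy, unless something else is named; a barrier is counted from the separated molecules. The blind forecast that the methoxy member would have the lower barrier holds: the barrier in electronic energy above the separated molecules at ωB97M-V/def2-TZVP//B3LYP-D3(BJ)/def2-SVP in the gas phase for the methyl member, 19.4 kcal/mol, is higher than that for the methoxy member, 8.9 kcal/mol. As for the size of the separation, the blind forecast of 6.0 kcal/mol for the gap by which the methoxy member would lie below the other, both barriers taken in electronic energy above the separated molecules at ωB97M-V/def2-TZVP//B3LYP-D3(BJ)/def2-SVP in the gas phase, came out 4.5 kcal/mol too small. In the calculation, the barrier in electronic energy above the separated molecules at ωB97M-V/def2-TZVP//B3LYP-D3(BJ)/def2-SVP in the gas phase of the methoxy member lies 10.5 kcal/mol below that of the methyl member. Beside that stands a second comparison: the barrier in electronic energy above the separated molecules at B3LYP-D3(BJ)/def2-SVP in the gas phase for the methoxy member, 2.5 kcal/mol, is lower than that for the methyl member, 11.7 kcal/mol.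

Now the two transition states, where the bonds can be taken one at a time. By bond order is meant the Wiberg bond order in the IAO basis, by charge the IAO charge, at B3LYP-D3(BJ)/def2-SVP. The transition state is early in both members. The varied group stands on C10. The bond at that carbon comes up next. O4-C10 at the transition state of the methoxy member, 2.66 Å, is longer than that bond at the transition state of the methyl member, 2.37 Å. The other new bond, C6-C8, starts from the alkyne carbon joined to C10. C6-C8 at the transition state of the methoxy member, 2.14 Å, is longer than that bond at the transition state of the methyl member, 1.96 Å. Within each member the two new bonds can be set against each other: at the transition state of the methyl member, C6-C8 is further along than O4-C10, and at the transition state of the methoxy member, O4-C10 is less advanced than C6-C8.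

The charges come next, at the three carbons that take up the new bonds. On the ketene carbon, the charge on C6 at the transition state of the methyl member, 0.42 e, and that at the transition state of the methoxy member, 0.44 e, are about the same. On the alkyne, the charge on C10 at the transition state of the methyl member, 0.16 e, is more negative than that at the transition state of the methoxy member, 0.27 e, and the charge on C8 at the transition state of the methoxy member, -0.33 e, is more negative than that at the transition state of the methyl member, -0.25 e. Where the step ends, the reaction energy in electronic energy between the separate, relaxed molecules of the two sides at ωB97M-V/def2-TZVP//B3LYP-D3(BJ)/def2-SVP in the gas phase for the methyl member, -57.6 kcal/mol, is higher than that for the methoxy member, -70.9 kcal/mol.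

Which way does the barrier go with the C6-C8 distance at the transition state?

In this pair the lower barrier in electronic energy above the separated molecules at ωB97M-V/def2-TZVP//B3LYP-D3(BJ)/def2-SVP in the gas phase goes with the longer C6-C8 distance at the transition state.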